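`CC(=O)[N-:6][N+:8](C)=[CH2:1].C/[CH:3]=[CH:9]/[N+](=O)[O-]>>CC(=O)[N:6]1[N:8](C)[CH2:1][C@H:9]([N+](=O)[O-])[C@H:3]1C`

`CC(=O)[N-:6][N+:8](C)=[CH2:1].CS(=O)(=O)/[CH:9]=[CH:3]/C>>CC(=O)[N:6]1[N:8](C)[CH2:1][C@@H:9](S(C)(=O)=O)[C@@H:3]1C`

Taken from left to right as drawn, the one reaction is a 1,3-dipolar cycloaddition of an azomethine imine to an alkene and so is the other.

The single change between the two reactions is the group on C9: a nitro group in the nitro member, a methylsulfonyl group in the methylsulfonyl member. The left-hand side of each reaction holds two separate molecules. One is the azomethine imine, a chain of the three atoms N6, N8 and C1. N6 carries an acetyl group and a negative formal charge, N8 carries a methyl group and a positive formal charge, and C1 is a methylene end, double-bonded to N8. The other molecule is an alkene with a double bond between C3 and C9, and C3 carries a methyl group. The right-hand side of each reaction holds one molecule, built on a five-membered ring of N6, N8, C1, C9 and C3. Two new bonds stand there, C1-C9 and N6-C3. C1-N8 drops to a single bond. C9-C3 drops to a single bond. The formal charges on N6 and N8 are gone. On both sides of both reactions, the changed group sits directly on C9, one of the atoms whose bonds change. C9 is an alkene carbon on the left and a ring carbon on the right.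

Lower means more negative or less positive, and a lower member is named only where the two differ by more than 1.0 kcal/mol; neither the kind of energy nor the medium changes: each number is an electronic reaction energy in the gas phase; reactants and products keep the structures optimised at B3LYP-D3(BJ)/def2-SVP, at whichever level their energy is computed; for both members the reaction energy is taken between the separate, relaxed molecules of the two sides, right-hand side less left-hand side.

The nitro member's reaction energy at M06-2X/def2-TZVP amounts to -46.0 kcal/mol, the methylsulfonyl member's to -47.4 kcal/mol, so that the methylsulfonyl member lies 1.4 kcal/mol lower.

At ωB97M-V/def2-TZVP the reaction energy of the nitro member is -48.9 kcal/mol and that of the methylsulfonyl member -50.3 kcal/mol; the methylsulfonyl member's reaction energy is the lower of the two, by 1.4 kcal/mol.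

The methylsulfonyl member's reaction energy less the nitro member's equals the energy of an exchange on paper, in which the methylsulfonyl member's reaction runs forwards and the nitro member's backwards.

Putting ωB97M-V/def2-TZVP in place of M06-2X/def2-TZVP shifts the nitro member's reaction energy by -2.9 kcal/mol and the methylsulfonyl member's by -2.9 kcal/mol; the difference is -1.4 kcal/mol both times: unchanged to the tenth.

In this class, where 113 pairs of 146 reactions are counted, a pair's difference changes by a median of 0.2 kcal/mol, against 2.8 kcal/mol for a reaction energy alone, both as sizes; in eight pairs out of ten the change is 0.5 kcal/mol or less; for the 82 pairs that can be ranked at M06-2X/def2-TZVP, the ranking at ωB97M-V/def2-TZVP is the same in 76, reversed in none and too close to call in 6; that count includes this pair.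

For one more pair from the class, the difference at ωB97M-V/def2-TZVP can be put equal to the one at M06-2X/def2-TZVP, a rule that is off by 0.5 kcal/mol or less eight times out of ten; the lower member stays the lower in 76 of 82 pairs that can be ranked; for a single reaction energy the median shift is 2.8 kcal/mol, two times the difference's 0.2 kcal/mol or more; what is measured is the change of level, not the error of either level.

In this pair the difference is the same to the tenth at both settings, within the rule's 0.5 kcal/mol; at M06-2X/def2-TZVP as at ωB97M-V/def2-TZVP, the lower reaction energy belongs to the methylsulfonyl member.

How often such an estimate holds was counted on some computed cases of the class; for further cases it may hold less often.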